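`CC(=O)[N-:6]/[N+:8](C)=[N:2]/C.N#CC[C:3]#[CH:7]`

Five atoms make the ring in which the bonds change: N2, N8, N6, C3 and C7. I write the reaction down as drawn: `CC(=O)[N-:6]/[N+:8](C)=[N:2]/C.N#CC[C:3]#[CH:7]>>CC(=O)[N:6]1[N:8](C)[N:2](C)[CH:7]=[C:3]1CC#N`. As drawn, from left to right, this step is a 1,3-dipolar cycloaddition of an azimine to an alkyne.

I take the left side atom by atom. N6 carries the acetyl group and the negative formal charge. N8 carries a methyl group and the positive formal charge. N8 is single bonded to N6 and double bonded to N2. N2 carries the second methyl group. Now the other partner. C7 is the terminal carbon and holds its hydrogen. C3 holds the methylene carbon of the cyanomethyl group, and C7-C3 is a triple bond.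

Now the right side. N2 is bonded to C7. N6 is bonded to C3. So two bonds form: N2-C7 and N6-C3. N2-N8 drops to a single bond. C7-C3 is drawn double there. N8 keeps both of its nitrogen neighbours. C7 keeps its hydrogen and C3 keeps the cyanomethyl group. The new ring holds three nitrogens in a row and two carbons. The formal charges are gone on this side.

I have the bonds. I want numbers along the path, and I fix the terms for them. The setting, unless another is named: electronic energy, B3LYP-D3(BJ)/def2-SVP, the gas phase, with a barrier measured from the complex of the two partners. By bond order is meant the Wiberg bond order in the IAO basis.

I look at the pairs N2 and C7, N6 and C3. At 3% of the stretch of the path in which the bonds change, the electronic energy at B3LYP-D3(BJ)/def2-SVP in the gas phase is 7.0 kcal/mol above the complex of the two partners, with N2-C7 at 2.51 Å (bond order 0.07), N6-C3 at 2.60 Å (0.06).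

Where does the transition state lie? 39% of the stretch of the path in which the bonds change lies before the transition state. How high does it stand? The climb comes out as a barrier of 14.6 kcal/mol at B3LYP-D3(BJ)/def2-SVP in the gas phase, in electronic energy, above the complex of the two partners. Beside it I put a barrier of 17.3 kcal/mol at ωB97M-V/def2-TZVP//B3LYP-D3(BJ)/def2-SVP in the gas phase, in electronic energy, above the complex of the two partners. How far have the bond changes come at the transition state? Judged by how far the bond changes have come at the transition state, 30% on average (under 40% early, over 60% late), the transition state is early; the per cent of the stretch says where it lies on the way, which is another measure. The path runs in one stage.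

Back to N2 and C7, and to N6 and C3. At 50% of the stretch of the path in which the bonds change, the electronic energy at B3LYP-D3(BJ)/def2-SVP in the gas phase is 12.7 kcal/mol above the complex of the two partners, with N2-C7 at 1.98 Å (bond order 0.53), N6-C3 at 2.07 Å (0.42). From the point at 50% of that stretch the energy has 63.5 kcal/mol yet to fall to the minimum at the product end of the path. For this step I write down a reaction energy of -50.8 kcal/mol at B3LYP-D3(BJ)/def2-SVP in the gas phase, in electronic energy, between the minima at the two ends of the path.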